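`CC(C)/[CH:9]=[S+:1]/[O-:2].C/[CH:6]=[CH:5]\OC(F)(F)F>>CC(C)[C@@H:9]1[S:1][O:2][C@@H:6](C)[C@H:5]1OC(F)(F)F`

`CC(C)/[CH:9]=[S+:1]/[O-:2].C/[CH:6]=[CH:5]\C(F)(F)F>>CC(C)[C@@H:9]1[S:1][O:2][C@@H:6](C)[C@H:5]1C(F)(F)F`

Each of the two reactions drawn here, read from left to right, is a 1,3-dipolar cycloaddition of a sulfine (a thiocarbonyl oxide) to an alkene.

Both reactions share the same sulfine: C9 carries an isopropyl group and a hydrogen and is double-bonded to S1, which is bonded to O2, with the formal positive charge on S1 and the formal negative charge on O2. Both also share the alkene core, a C5-C6 double bond with a methyl group on C6 and one hydrogen on each of the two carbons. Two bonds form in each reaction, C9-C5 and O2-C6, and no bond breaks outright. The drawn double bonds C9-S1 and C5-C6 each drop to a single bond. One group is changed, and it stands on C5, directly on a reacting atom: the trifluoromethoxy member has it attached to C5 through its oxygen, and the trifluoromethyl member through its carbon. Each product is a neutral saturated ring of five atoms, running S1, O2, C6, C5, C9, with the isopropyl group on C9, the methyl group on C6 and the member's own group on C5.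

Gaps of 1.0 kcal/mol or less are left uncalled; the geometries come from B3LYP-D3(BJ)/def2-SVP for both kinds of energy, the harmonic frequencies from the same level; the barriers are told at B3LYP-D3(BJ)/def2-SVP, in the gas phase, all of them; the two barriers have one kind of zero: the separated molecules; 298.15 K and 1 atm, ideal gas, are the conditions of the free energies; at the saddle point the two molecules move as one: of two molecules' translation and rotation only one molecule's is left, and the free energy counts that loss where the electronic energy does not.

The barriers in electronic energy are 9.0 kcal/mol for the trifluoromethoxy member and 4.8 kcal/mol for the trifluoromethyl member: the trifluoromethyl member has the lower one, by 4.2 kcal/mol.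

In free energy one finds a barrier of 23.1 kcal/mol for the trifluoromethoxy member and of 20.2 kcal/mol for the trifluoromethyl member; the trifluoromethyl member's is the lower by 2.9 kcal/mol.

Going from electronic energy to free energy, the barrier of the trifluoromethoxy member moves by +14.1 kcal/mol, that of the trifluoromethyl member by +15.4 kcal/mol; the gap, the trifluoromethyl member's barrier less the trifluoromethoxy member's, goes from -4.2 kcal/mol to -2.9 kcal/mol: a move of 1.3 kcal/mol.

With 436 pairs of 356 reactions of this class counted, a single barrier moves by a median of 14.8 kcal/mol, the gap of a pair by a median of 0.4 kcal/mol, signs left aside; eight of ten gaps keep within 0.8 kcal/mol; 297 of the pairs have a gap that is called in electronic energy: in free energy the order is kept in 245 of these, turned round in none and too close to call in 52; this pair is one of those counted.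

Should a further pair of this class come up, carry the gap over from electronic energy to free energy unchanged and allow 0.8 kcal/mol, which covers eight cases of ten; the barriers themselves move at least twice as far: 14.8 kcal/mol in the median against 0.4 kcal/mol; these numbers leave aside how near the harmonic treatment comes to the truth.

The gap of this pair moves by 1.3 kcal/mol, which lies beyond the 0.8 kcal/mol of eight in ten; the order of the two holds, with the trifluoromethyl member the lower in electronic energy as in free energy.

How often such an estimate holds was counted on some computed cases of the class; for further cases it may hold less often.

The def2-SVP basis is too small for the bonds of oxidised sulfur. The electronic barriers are better taken from ωB97M-V/def2-TZVP, which on the same geometries gives 20.3 kcal/mol for the trifluoromethoxy member and 17.4 kcal/mol for the trifluoromethyl member.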